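We change one group on the board and leave everything else standing. The fluoro member, `C[Si:5](C)(C)[C@@H:9]1[CH:2]=[CH:1][CH:8]=[C:4]1F`, has fluorine on C4; the 2-furyl member, `C[Si:5](C)(C)[C@H:9]1[CH:2]=[CH:1][CH:8]=[C:4]1c1ccco1`, has a 2-furyl ring on C4. Each molecule is a five-membered carbon ring with a trimethylsilyl group on it. Let us write out the step for the fluoro member: `C[Si:5](C)(C)[C@@H:9]1[CH:2]=[CH:1][CH:8]=[C:4]1F>>C[Si:5](C)(C)[C@H:2]1[CH:9]=[C:4](F)[CH:8]=[CH:1]1`. The silicon moves around the ring: Si5-C2 forms and Si5-C9 breaks, in both members. Meanwhile C9-C4 and C1-C8 rise to double bonds, and C2-C1 and C8-C4 drop to single bonds.

Now we look at where the group stands. C4 itself gains no bond to silicon and loses none, but it is bonded directly to C9, the carbon that gives up the silicon. C2 lies on the other side of C9. So the change sits next to an atom that loses a bond. We have three questions. What happens to the barrier when the group on C4 is swapped? How far have the two silicon-carbon bonds come at each saddle point? What charge does C9 carry there?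

We start with the energies and fix our convention: unless something else is named, an energy here is an electronic energy at ωB97M-V/def2-TZVP on geometries from B3LYP-D3(BJ)/def2-SVP in the gas phase, and a barrier is counted from the reactant at its lowest located minimum. In the calculation, going from the 2-furyl member to the fluoro member raises the barrier in electronic energy above the reactant at its lowest located minimum at ωB97M-V/def2-TZVP//B3LYP-D3(BJ)/def2-SVP in the gas phase by 1.2 kcal/mol, from 13.8 kcal/mol to 15.0 kcal/mol.

Now to the saddle points, and to our terms for them: by bond order is meant the Wiberg bond order in the IAO basis, by charge the IAO charge, at B3LYP-D3(BJ)/def2-SVP. As for where they sit on the path, the transition state is central in both members. The group stands beside C9. The bond to ask about next is Si5-C9, and then Si5-C2. How do these two compare inside the fluoro member? Si5-C9 and Si5-C2 are about equally far along at the transition state of the fluoro member. We turn to the 2-furyl member: at the transition state of the 2-furyl member, Si5-C9 and Si5-C2 are about equally far along. Laying the two members side by side on the board, the two members are about the same in the share of its change in bond order that Si5-C2 has made, the share of its change in bond order that Si5-C9 has made, the charge on Si5 and the charge on C2, all at the transition state.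

Where does the step end, once the silicon sits on C2? The reaction energy in electronic energy between the separate, relaxed molecules of the two sides at ωB97M-V/def2-TZVP//B3LYP-D3(BJ)/def2-SVP in the gas phase for the 2-furyl member, 1.1 kcal/mol, is higher than that for the fluoro member, -0.3 kcal/mol.

We come back to C9, the neighbour of the varied group. What does it carry at each saddle point? The charge on C9 at the transition state of the 2-furyl member, -0.24 e, is more positive than that at the transition state of the fluoro member, -0.30 e. Does the barrier go with the charge on C9 in this pair? In this pair the lower barrier in electronic energy above the reactant at its lowest located minimum at ωB97M-V/def2-TZVP//B3LYP-D3(BJ)/def2-SVP in the gas phase goes with the less negative charge on C9 at the transition state.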